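`Cc1nc(Nc2ccccc2)nc2c1[C:1](=[O:5])CC(C)(C)C2.[RuH2:6]<-1<-2(<-[C-]#[O+])<-[P](C)(CC[NH:4]1CC[P]2(C)C)C`

We begin with the organic partner, a ketone whose carbonyl carbon C1 bears O5 and sits in a carbocycle fused to a diazine ring; no drawn bond ties it to the metal. The diazine ring carries a methyl group and an anilino group, and the carbocycle carries a pair of methyl groups on one carbon. Let us put the whole step on the board: `Cc1nc(Nc2ccccc2)nc2c1[C:1](=[O:5])CC(C)(C)C2.[RuH2:6]<-1<-2(<-[C-]#[O+])<-[P](C)(CC[NH:4]1CC[P]2(C)C)C>>Cc1nc(Nc2ccccc2)nc2c1[C@@H:1]([O-:5])CC(C)(C)C2.[RuH+:6]<-1<-2(<-[P](C)(C)CC[NH:4]1CC[P]2(C)C)<-[C-]#[O+]`

What happens here is a hydride transfer from ruthenium to a carbonyl carbon, which gives an ion pair. The two drawn molecules form a single complex at the start. The neural network potential OrbMol v2 yielded the structures and energies. The ligands of Ru6 at the start include carbon monoxide and an amine pincer with two dimethylphosphino arms. We also mark another hydride on Ru6 beside H6, and we see that N4 carries its proton H4. In the drawing C1-H6 forms while Ru6-H6 breaks. In the drawn product form, O5 is an alkoxide oxygen on C1, and Ru6 carries a positive charge and keeps its other hydride.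

The forecaster saw the drawing, the kind of step, the method and a note on the starting form, and no number. The forecaster judged H6 especially hydridic, reasoning that the strongly donating ligands pushed electron density onto the metal and that the other hydride or the carbon monoxide across from H6 weakened its bond to Ru6. It expected H4 to hydrogen bond to O5, polarise the carbonyl and stabilise the growing negative charge throughout, which kept the cost of separating charge in the gas phase small. It reasoned that the electron-poor diazine ring favoured hydride acceptance, that the anilino donor offset this slightly, and that the ring methyl and the fused ring added enough crowding to keep the barrier moderate rather than negligible. It judged the product a tight ion pair that still lay uphill, with a cationic metal, an open site and a localised alkoxide, and it expected little reverse barrier. It expected the uphill step to give a somewhat late saddle point, though still an early-to-middling hydride shift in absolute distance.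

Now we turn to the calculation, and first to the hydride in flight. C1-H6 measures 1.55 Å at the saddle point, and on C1-H6 in the transition state the forecaster gave 1.62 Å, which is 0.07 Å too long. Ru6-H6 is 1.75 Å at the saddle, and the guess for Ru6-H6 in the transition state, 1.82 Å, lay 0.07 Å too long. The angle Ru6-H6-C1 measures 143° at the saddle point. Next we mark the atoms around the carbonyl and the amine. O5-C1 is 1.26 Å at the saddle, and O5···H4 stands at 1.81 Å at the transition state. N4-H4 is 1.03 Å at the saddle, and the angle N4-H4-O5 is 155° in the transition state. At the transition state Ru6-N4 is 2.18 Å.

OrbMol v2 was fitted to ωB97M-V/def2-TZVPD; a small network taught at this level on like steps corrected the electronic energies. What do the energies tell us? Values are gas-phase electronic energy, measured from the starting form. We find a climb of 11.1 kcal/mol to the saddle point. One arrangement and conformer of the partners was followed, and a lower one may exist. The guess of 10.0 kcal/mol for the barrier proved 1.1 kcal/mol too low. Now we read the far end of the profile. Counted from the start, the final form is 9.2 kcal/mol higher. For the end minus the start the forecast stood at 5.0 kcal/mol, 4.2 kcal/mol too low. In one direction, forward or back, the barrier is near the method's error. Electronic energies include no zero-point energy, and a hydrogen moves in this step. We finish with the product form on the board. The step ends at an ion pair, in which O5 is held by H4 on N4. At the end H6 still bridges to Ru6, though the drawing shows no bond. No bond lengths are given for the start and the end, as too few were checked.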